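The forecaster thought the alkene in `C(c1ccc(nc1)Cl)N1CCN/C1=C(/CSC[CH:2]=[CH2:9])[N+]([O-])=O.[C:8](C1CCCCC1)#[N+:1][O-:4]>>[O:4]1[C@H:2]([CH2:9][C:8](=[N:1]1)C1CCCCC1)CSC/C(=C1\N(CCN1)Cc1ccc(Cl)nc1)[N+]([O-])=O` unactivated. The forecaster saw the drawings, the bonds that change, the method and the questions, but no number. The reaction is a cycloaddition of a nitrile oxide to a terminal alkene. The substrate carries its alkene at the tip of a sulfur-bearing arm, with C9 as the terminal carbon and C2 bonded to the methylene group next to sulfur. The cyclohexyl nitrile oxide bears its ring on C8, and N1 stands between C8 and O4. In the product C9-C8 and C2-O4 are new bonds, C9-C2 falls to a single bond, and C8-N1 falls from a triple to a double bond. The product holds a new five-membered ring.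

The forecaster reasoned that the methylene group between sulfur and alkene should leave only a weak inductive pull and some polarizability. It judged that the nitroenamine part should be too remote to affect the reacting atoms electronically. The forecaster expected that part to hold the dipole by dipolar contacts. It reasoned that this binding must be partly given up at the transition state, so that the barrier should be somewhat higher than for a small alkene. The forecaster expected the main costs to be bending the dipole and beginning to pyramidalize the alkene carbons. It judged that the cyclohexyl group should add only a small cost, since it should point away from the forming ring. The forecaster inferred a barrier from these costs. The forecaster expected C9-C8 to be the shorter forming bond at the transition state, since the oxygen end should bond later and C2 should be the more hindered carbon.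

Behind geometries and energies stands a neural network potential named OrbMol v2. The potential was trained to match ωB97M-V/def2-TZVPD. Geometries and energies both carry a correction from a small network trained on like steps at the potential's target DFT level. Gas-phase electronic energy is meant, measured from the complex of the two partners. The calculation places the step at an 18.5 kcal/mol barrier. The blind guess of 15.0 kcal/mol for the barrier ended up 3.5 kcal/mol too low. Across the whole step the computed energies show a -43.4 kcal/mol reaction energy, between the path's two minima. The new ring has C9-C8 of length 1.50 Å at the product end of the path and C2-O4 measuring 1.45 Å at the end of the path. A single arrangement and conformer of the partners was followed, and a lower one may exist.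

The charges and the Wiberg bond orders are those of GFN2-xTB. Of the bonds inside the partners, the computed structure has a bond order of 1.69 for C9-C2 at the transition state, a bond order of 2.10 for C8-N1 and a bond order of 1.35 for N1-O4. Between the partners it has a bond order of 0.28 for C9-C8 and a bond order of 0.20 for C2-O4. The substrate has given up electron density at the transition state, and the cyclohexyl nitrile oxide has taken up electron density at the transition state. Distances complete the geometry of the saddle point. The computed geometry has a C9-C8 length of 2.15 Å at the saddle point. The guess of 2.21 Å for C9-C8 came out 0.06 Å too long. The other forming bond appears with C2-O4 at 2.26 Å in the transition structure. The forecast of 2.42 Å for C2-O4 came out 0.16 Å too long.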